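Which molecules stand on the two sides of this step, and which bonds divide them?

The bonds to make and break can be read from `Fc1c(F)c(F)c([C@@:5]2([N+:6](=[O:1])[O-:7])CC[CH2:3]2)c(F)c1F>>[O:1]=[N:6][OH:7].Fc1c(F)c(F)c([C:5]2=[CH:3]CC2)c(F)c1F`: H3-O7 forms, and H3-C3 and C5-N6 break.

As drawn, from left to right, this step is a five-centre loss of nitrous acid from a nitroalkane.

The reactant `[O:1]=[N+:6]([O-:7])[C:5]1(c2c(F)c(F)c(F)c(F)c2F)CC[CH2:3]1` is built on a four-membered carbon ring. One ring atom, C5, carries a nitro group through N6 and also a pentafluorophenyl ring, and its other two bonds lie in the four-membered ring. Within the nitro group, N6 has a formal plus charge, a double bond to O1 and a single bond to O7, and O7 has a formal minus charge. C3, the ring neighbour of C5, is a methylene carbon, and H3 is one of its two hydrogens. In the reactant, H3, C3, C5, N6 and O7 make up one chain of bonded atoms, with H3 and O7 at its ends.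

Two molecules stand on the product side. The smaller fragment, `[O:1]=[N:6][OH:7]`, is nitrous acid: O1 is double-bonded to N6, N6 is single-bonded to O7, and O7 carries the former H3, which passes to it from C3. This molecule has no formal charges. The other product, `Fc1c(F)c(F)c([C:5]2=[CH:3]CC2)c(F)c1F`, is a cyclobutene that carries the pentafluorophenyl ring on C5. C3 bears one hydrogen here. C3-C5 rises to a double bond.

All energies are electronic energies in the gas phase; reaction energies are differences between the separate, relaxed molecules of the two sides; the two levels differ in how the energy is computed, not in the structures: the geometries are those of B3LYP-D3(BJ)/def2-SVP.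

The reaction energy of this step is 23.9 kcal/mol at B3LYP-D3(BJ)/def2-SVP, 17.2 kcal/mol at B3LYP-D3(BJ)/def2-TZVP: a shift of -6.7 kcal/mol.

Over 66 counted steps of this class, the median shift is -6.1 kcal/mol, with eight of ten between -7.0 kcal/mol and -5.4 kcal/mol; this step, one of those counted, lies inside that span.

For a further step in this class, its reaction energy at B3LYP-D3(BJ)/def2-SVP less 6.1 kcal/mol stands for the one at B3LYP-D3(BJ)/def2-TZVP; 0.9 kcal/mol is the margin (how far that span reaches from its median); the margin tells how well the one level can stand in for the other in this class, not how accurate either is.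

For this step the rule yields 23.9 kcal/mol less 6.1 kcal/mol, that is 17.8 kcal/mol; the calculation at B3LYP-D3(BJ)/def2-TZVP has 17.2 kcal/mol; the two values lie 0.6 kcal/mol apart, inside the margin.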